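The forecaster judged from `COc1ccc(cc1)-c1nc2c(nc1-c1ccccc1)c[c:1]([Cl:3])cc2.C[S-:8]>>c1[c:1]([S:8]C)ccc2c1nc(-c1ccccc1)c(-c1ccc(cc1)OC)n2.[Cl-:3]` that the ring bearing the chlorine had no nitro-type activator. In kind, the step is an attack of an anion at an aromatic carbon that carries a halogen. The substrate has two fused six-membered rings, one of them with two nitrogens, and that ring carries a phenyl group and a methoxyphenyl group. In the reactants C1 carries Cl3 and the sulfur S8 of the methanethiolate bears the negative charge; in the products C1 carries S8 and Cl3 stands alone as chloride. The bond C1-S8 forms and C1-Cl3 breaks.

The forecaster reasoned that the only activation came from the fused pyrazine ring. Its two ring nitrogens should withdraw electrons and should take up negative charge from the positions ortho and para to C1. The forecaster judged this stabilisation real but moderate. The forecaster mistakenly thought thiolate a rather weak carbon nucleophile because its charge was well stabilised; thiolates are in fact strong nucleophiles towards carbon. Part of the stabilisation binding the two partners should also be given up. Bending the ring carbon out of planarity should cost less than for plain chlorobenzene but more than for a nitro-activated arene. The forecaster inferred a barrier from these costs. For the transition state the forecaster pictured sulfur substantially bound to C1 and chloride partly expelled. The C1-Cl3 bond should be stretched yet short of cleavage, while the forming C1-S8 bond should remain longer than a finished aryl sulfide bond.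

The structures and energies stem from OrbMol v2 (a neural network potential). In the numbers below, counting starts at the partners' complex, in gas-phase free energy (low modes treated after Grimme, at 298 K and 1 atm). The height of the barrier comes first. The calculation arrives at a 5.8 kcal/mol barrier. The blind guess of 18.0 kcal/mol for the barrier lies 12.2 kcal/mol over the calculated value. The step as a whole comes with a -32.7 kcal/mol reaction energy between the path's two minima, the products staying together as one complex. One conformer and arrangement of the partners was followed, and a lower one is not ruled out.

Next comes the geometry of the two changing bonds. The charges and the Wiberg bond orders were taken from GFN2-xTB. In the product the new bond shows C1-S8 of length 1.76 Å at the product end of the path. The saddle point has C1-S8 with a bond order of 0.32 in the transition structure and C1-S8 measuring 2.44 Å at the saddle. The guess of 2.15 Å for C1-S8 is 0.29 Å shorter than the calculated value. On the side of the leaving group, the reactant has C1-Cl3 measuring 1.73 Å at the start of the path. The computed saddle point has C1-Cl3 with a bond order of 0.92 at the saddle point and C1-Cl3 measuring 1.78 Å at the saddle point. The guess of 2.10 Å for C1-Cl3 is 0.32 Å longer than the calculated value. The potential imitates ωB97M-V/def2-TZVPD. The energy of the saddle point was lowered by three tenths of a kcal/mol, a correction fitted to DFT on related steps.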